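Bonds to make in `C[C:9](C)=[C:6]=O.COC(C)=[C:5]=[O:3]>>CO/C(C)=[C:5]1\[C:9](C)(C)[C:6](=O)[O:3]1`: C9-C5 forms and C6-O3 forms. The two old links stay in place as links: C9-C6 drops to a single bond, and C5-O3 drops to a single bond.

Reading the partners: `C[C:9](C)=[C:6]=O` has two methyl groups on C9, and C6 is the central carbon of its cumulated chain, bonded to C9 and to its oxygen. `COC(C)=[C:5]=[O:3]` has a methoxy group and a methyl group on the terminal carbon, with C5 in the centre and O3 at the end. So each molecule gives two adjacent atoms to the ring: C9 and C6 from one, C5 and O3 from the other. In `CO/C(C)=[C:5]1/[O:3][C:6](=O)[C:9]1(C)C` the ring is four-membered, running C5, C9, C6, O3 and back to C5. C9 now carries four carbons, its two methyl groups among them, C6 keeps its oxygen as an exocyclic carbonyl, and C5 keeps a double bond to the carbon with the methoxy and methyl groups.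

As drawn, from left to right, this step is a [2+2] cycloaddition of two ketenes to a 4-alkylidene beta-lactone (the diketene type).

The geometries come from one level: the saddle point and the minima on both sides were optimised at B3LYP-D3(BJ)/def2-SVP in gas phase. Single points at M06-2X/def2-TZVP, ωB97M-V/def2-TZVP and ωB97X-D/6-311+G(d,p) then sit on those geometries, and I keep them in that order, the two with the same basis set next to each other.

Three things are open for me here. How high is the barrier at each of these levels? What reaction energy does each give? How far does each barrier lie from the one at the geometry's own level?

For everything below, energies are given in electronic energy at B3LYP-D3(BJ)/def2-SVP in the gas phase, unless something else is named, and a barrier is counted from the separated molecules. The starting number is a barrier of 8.9 kcal/mol in electronic energy above the separated molecules at B3LYP-D3(BJ)/def2-SVP in the gas phase. Now the single points, one after another. The first gives a barrier of 11.8 kcal/mol in electronic energy above the separated molecules at M06-2X/def2-TZVP//B3LYP-D3(BJ)/def2-SVP in the gas phase. The second gives a barrier of 11.8 kcal/mol in electronic energy above the separated molecules at ωB97M-V/def2-TZVP//B3LYP-D3(BJ)/def2-SVP in the gas phase. The third gives a barrier of 11.8 kcal/mol in electronic energy above the separated molecules at ωB97X-D/6-311+G(d,p)//B3LYP-D3(BJ)/def2-SVP in the gas phase.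

Now the other end of the step, the four-membered ring product against the two starting molecules. The calculation has a reaction energy in electronic energy between the separate, relaxed molecules of the two sides at B3LYP-D3(BJ)/def2-SVP in the gas phase that comes to -42.6 kcal/mol. The first single point gives a reaction energy in electronic energy between the separate, relaxed molecules of the two sides at M06-2X/def2-TZVP//B3LYP-D3(BJ)/def2-SVP in the gas phase that comes to -41.7 kcal/mol. The second gives a reaction energy in electronic energy between the separate, relaxed molecules of the two sides at ωB97M-V/def2-TZVP//B3LYP-D3(BJ)/def2-SVP in the gas phase that comes to -43.7 kcal/mol. The third gives a reaction energy in electronic energy between the separate, relaxed molecules of the two sides at ωB97X-D/6-311+G(d,p)//B3LYP-D3(BJ)/def2-SVP in the gas phase that comes to -42.6 kcal/mol.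

Last, the shift of each barrier, in the same order as before. Going from B3LYP-D3(BJ)/def2-SVP to M06-2X/def2-TZVP//B3LYP-D3(BJ)/def2-SVP, in electronic energy in the gas phase, raises the barrier, counted from the separated molecules, by 2.9 kcal/mol. Next in that order, going from B3LYP-D3(BJ)/def2-SVP to ωB97M-V/def2-TZVP//B3LYP-D3(BJ)/def2-SVP, in electronic energy in the gas phase, raises the barrier, counted from the separated molecules, by 2.9 kcal/mol. And for the third single point, going from B3LYP-D3(BJ)/def2-SVP to ωB97X-D/6-311+G(d,p)//B3LYP-D3(BJ)/def2-SVP, in electronic energy in the gas phase, raises the barrier, counted from the separated molecules, by 2.9 kcal/mol.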